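For the step `c1ccc([N-:5][N+:4]#[CH:7])cc1.C1C[C:9](=[O:2])C1>>c1ccc([N:5]2[N:4]=[CH:7][O:2][C:9]23CCC3)cc1`, how far along its path does the saddle point lie, and where does that place this step among the steps of its class?

The groups at the reacting atoms can be read straight from the drawing. In one reactant, `c1ccc([N-:5][N+:4]#[CH:7])cc1`, N5 carries a phenyl group, bonded through one of the ring carbons, and has a formal negative charge. Its neighbour N4 has a formal positive charge and stands between N5 and C7. C7, at the other end of this chain of three atoms, carries one hydrogen and no other substituent. The chain therefore has a phenyl-bearing end and an end with a single hydrogen. In the other reactant, `C1C[C:9](=[O:2])C1`, C9 is the carbonyl carbon, double-bonded to O2, and its two remaining bonds go to methylene groups. These two methylene groups and a third one close a four-membered ring with C9. O2 carries no substituent.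

As drawn, from left to right, this step is a 1,3-dipolar cycloaddition of a nitrile imine to a carbonyl group.

Setting the two sides against each other gives the account of the bonds. Each new bond joins one end of the chain to one end of the carbonyl group: the carbon with the hydrogen goes to oxygen, and the nitrogen with the phenyl group goes to carbon. The bond C7-O2 forms, and the bond N5-C9 forms. In the same step, C7-N4, drawn as a triple bond in the reactant, drops to a double bond, and O2-C9 drops to a single bond. N4-N5 is drawn as a single bond on both sides. The product, `c1ccc([N:5]2[N:4]=[CH:7][O:2][C:9]23CCC3)cc1`, is drawn with no formal charges. In it N5 keeps its phenyl group, C7 keeps its hydrogen, and C9 has four single bonds: to N5, to O2 and to the two methylene groups beside it. C9 is the one atom shared by the four-membered ring and the new ring that holds N5, N4, C7 and O2. The phenyl ring and the three methylene groups contain no bond that changes. At the saddle point the reacting atoms C7, O2, C9, N5 and N4 form a ring of five atoms.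

Counted from the complex of the two partners, the energies are electronic, at B3LYP-D3(BJ)/def2-SVP in the gas phase; how far a bond has come is measured by the share made of its change in Wiberg bond order from end to end of the path. This step's barrier is 12.6 kcal/mol and its reaction energy -41.7 kcal/mol. The saddle point in numbers: C7-O2 1.99 Å (bond order 0.30) and N5-C9 2.28 Å (bond order 0.25). 26%: so far, on the mean, the two forming bonds have come at the saddle point; over 54 steps of the class, computed alike, the median is 26%, and the middle eight tenths run from 25% to 29%: this step lies at that median. Cut in two at their median reaction energy, -42.9 kcal/mol, these steps stand so: the more downhill half has its saddle points at a median of 26%, the other half at 27%: within a point of each other: in this class the two halves do not part; this step is of the less downhill half. Beside two other classes computed alike, from the most downhill on, each with its median reaction energy and the median of how far the bonds have come at its saddle points: this step's own class, 54 steps: -42.9 kcal/mol, 26%; 131 steps of the kind a transfer of two hydrogens from formic acid to a carbonyl group, drawn as one step: -17.1 kcal/mol, 42%; 65 steps of the kind a sulfoxide syn elimination: +1.2 kcal/mol, 50%. In this step's class the bonds have come within 3 points of the class's median in eight of ten or more of the steps: so much to allow for on a next step of the class. At the more reliable ωB97M-V/def2-TZVP the median reaction energy for the sulfoxide syn elimination would be about +10 kcal/mol in place of +1.2 kcal/mol.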